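What happens to this tetrazole, and how much does its barrier depend on the calculation?

Let us take it patiently, beginning with the groups that sit at the reacting atoms in the drawing: `CC(=O)OCc1ccc(-[c:1]2[n:4][n:8][n:3](C)[n:6]2)o1>>CC(=O)OCc1ccc([C:1]#[N+:6][N-:3]C)o1.[N:4]#[N:8]`. The step drawn here, read from left to right, is a loss of dinitrogen from a 2-substituted tetrazole to a nitrile imine.

The ring of the reactant has five atoms: C1, N4, N8, N3 and N6. C1 is its one carbon, with N4 and N6 as its neighbours in the ring, and it carries a furan ring, attached through a furan carbon next to the furan oxygen. The other carbon next to that oxygen holds a methylene group, and this methylene is joined through an oxygen to an acetyl group, which makes an acetate ester. N3 carries a methyl group, and its neighbours in the ring are N8 and N6. N4, N8 and N6 carry no substituent.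

Two bonds of the ring break: C1-N4 and N3-N8. N4 and N8 leave as dinitrogen, a separate molecule with a triple bond between these two atoms. In the other product, C1 now bears a triple bond to N6, and N6 has a positive formal charge. N3, bound to N6, bears the methyl group and a negative formal charge.

Barriers from the reactant at its lowest located minimum, in electronic energy, in the gas phase, on geometries optimised at B3LYP-D3(BJ)/def2-SVP. From M06-2X/def2-TZVP to ωB97M-V/def2-TZVP this step's barrier goes from 50.7 kcal/mol to 51.5 kcal/mol: by +0.8 kcal/mol. Among the 274 steps of its class computed alike the median move is +1.1 kcal/mol; between +0.6 kcal/mol and +1.8 kcal/mol lie eight of ten: this step lies inside that span. The barrier at ωB97M-V/def2-TZVP of a next step computed alike is estimated by its barrier at M06-2X/def2-TZVP with the class's median added, give or take 0.7 kcal/mol: of the steps counted, eight of ten or more bear that out. With no median added, this step's two barriers, 50.7 kcal/mol and 51.5 kcal/mol, are 0.8 kcal/mol apart; adding the median gives 51.8 kcal/mol and leaves 0.3 kcal/mol: within the allowance. This step belongs to the 274 steps counted.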